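`C[C@H]1[C@H](Cl)[C@H:2]2[CH:7]=[CH:4][C@@H:1]1[C:3](=O)[O:6]2`

Two bonds have to break, C1-C3 and C2-O6, in `C[C@H]1[C@H](Cl)[C@H:2]2[CH:7]=[CH:4][C@@H:1]1[C:3](=O)[O:6]2>>O=[C:3]=[O:6].C[C@H]1[C@H](Cl)[CH:2]=[CH:7][CH:4]=[CH:1]1`. As drawn, from left to right, this step is a retro-Diels-Alder loss of carbon dioxide from the bicyclic adduct of a 2-pyrone and an alkene. The drawn structures ask for more than those two breaks. C1-C4 rises to a double bond, and C7-C2 rises to a double bond. C4-C7 drops to a single bond, and O6-C3 rises to a double bond. What remains is a six-membered carbon ring carrying a methyl group and a chlorine on neighbouring atoms, beside a molecule of carbon dioxide.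

What has to be known before anyone quotes "the barrier" of this change? How high is the saddle point, in which kind of energy, and counted from where? Does one saddle point keep one number when the kind of energy changes? Where does the step end?

The question of height needs a convention first: energies are given in electronic energy at ωB97M-V/def2-TZVP//B3LYP-D3(BJ)/def2-SVP in the gas phase and a barrier is counted from the reactant at its lowest located minimum, unless something else is named. On that convention the calculation assigns the step a barrier of 41.0 kcal/mol in electronic energy above the reactant at its lowest located minimum at ωB97M-V/def2-TZVP//B3LYP-D3(BJ)/def2-SVP in the gas phase.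

What becomes of this figure once zero-point energy is included? The step then carries a barrier of 38.3 kcal/mol in electronic energy with zero-point energy above the reactant at its lowest located minimum at ωB97M-V/def2-TZVP//B3LYP-D3(BJ)/def2-SVP in the gas phase. At the level of the geometry, the barrier, counted from the reactant at its lowest located minimum, falls by 2.7 kcal/mol when electronic energy with zero-point energy takes the place of electronic energy at B3LYP-D3(BJ)/def2-SVP in the gas phase.

Enthalpy is the next kind to ask about. For it the calculation reports a barrier of 38.7 kcal/mol in enthalpy above the reactant at its lowest located minimum at ωB97M-V/def2-TZVP//B3LYP-D3(BJ)/def2-SVP in the gas phase. The same comparison at the level of the geometry has its own answer: the barrier, counted from the reactant at its lowest located minimum, falls by 2.3 kcal/mol when enthalpy takes the place of electronic energy at B3LYP-D3(BJ)/def2-SVP in the gas phase.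

And free energy? In the harmonic treatment the step has a barrier of 37.8 kcal/mol in free energy (harmonic, 1 atm) above the reactant at its lowest located minimum at ωB97M-V/def2-TZVP//B3LYP-D3(BJ)/def2-SVP in the gas phase. Again at the level of the geometry, the barrier, counted from the reactant at its lowest located minimum, falls by 3.2 kcal/mol when free energy (harmonic, 1 atm) takes the place of electronic energy at B3LYP-D3(BJ)/def2-SVP in the gas phase.

Does the treatment of the low modes alter the figure? With low modes after Grimme, the step has a barrier of 37.9 kcal/mol in free energy (low modes after Grimme, 1 atm) above the reactant at its lowest located minimum at ωB97M-V/def2-TZVP//B3LYP-D3(BJ)/def2-SVP in the gas phase. Here the geometry level tells us that the barrier, counted from the reactant at its lowest located minimum, falls by 3.1 kcal/mol when free energy (low modes after Grimme, 1 atm) takes the place of electronic energy at B3LYP-D3(BJ)/def2-SVP in the gas phase.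

One choice remains open. The standard state of a free energy for a dissolved species is the agreed reference concentration at which that free energy is quoted. The harmonic treatment at that reference brings a barrier of 37.8 kcal/mol in free energy (harmonic, 1 M) above the reactant at its lowest located minimum at ωB97M-V/def2-TZVP//B3LYP-D3(BJ)/def2-SVP in the gas phase. Low modes after Grimme at that reference bring a barrier of 37.9 kcal/mol in free energy (low modes after Grimme, 1 M) above the reactant at its lowest located minimum at ωB97M-V/def2-TZVP//B3LYP-D3(BJ)/def2-SVP in the gas phase.

Where does the step lead? The step has a reaction energy that comes to -11.7 kcal/mol in electronic energy between the minima at the two ends of the path at B3LYP-D3(BJ)/def2-SVP in the gas phase. The step shows a reaction energy that comes to -7.4 kcal/mol in electronic energy between the minima at the two ends of the path at ωB97M-V/def2-TZVP//B3LYP-D3(BJ)/def2-SVP in the gas phase.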